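You ask: how can one saddle point carry several barriers, and which of them is the barrier of this step?

Look at the structures as drawn: `C1(/C(c2c(C(=C1)O)noc2N(C)CC[N:2](C)C)=O)=N/c1ccccc1.[CH3:9][Br:3]>>CN(c1c2c(no1)C(O)=C/C(=N/c1ccccc1)C2=O)CC[N+:2](C)([CH3:9])C.[Br-:3]`. N2 carries two methyl groups and a two-carbon chain. That chain runs to a second nitrogen. This second nitrogen bears one methyl group and is bonded to a five-membered ring that holds an oxygen and a nitrogen. C9 bears three hydrogens and Br3. Two bonds change: N2-C9 forms and C9-Br3 breaks. In the product N2 carries four carbons and a formal positive charge, and Br3 stands alone as bromide.

In kind, the step is a substitution of halide by a tertiary amine.

What is open now? How high does the saddle point stand? In which kind of energy is that height told? From where is it counted?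

Take one setting first: barriers start from the separate molecules, in gas-phase electronic energy, except where stated. OrbMol v2 (a neural network potential) supplied both geometries and energies. In this setting this step has a barrier that comes to 21.5 kcal/mol in electronic energy above the separated molecules. The barrier comes from a single starting conformer.

What happens when the kind of energy changes? The calculation goes from bare electronic energy to free energy, with its low modes treated after Grimme. In that treatment each vibration's entropy lies between that of a harmonic oscillator and that of a free rotor, the softer vibrations lying nearer the rotor, while zero-point energy and enthalpy stay harmonic. Free energy (low modes after Grimme, at 298 K and 1 atm) instead of electronic energy lifts the barrier from the isolated molecules by 13.3 kcal/mol. That leaves the step with a barrier that comes to 34.8 kcal/mol in free energy above the isolated molecules.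

Now the last question: from where is the barrier counted? Two partners offer two zeros. The electronic barrier is 2.7 kcal/mol higher from the two partners' complex than from the separate molecules. The saddle point then has a barrier that comes to 24.2 kcal/mol in electronic energy above the complex of the two partners. The same saddle point also has a barrier that comes to 27.4 kcal/mol in free energy above the complex of the two partners. The potential was trained to match ωB97M-V in def2-TZVPD.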